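In `C[Si](C)(C)C[C:5]#[N+:6][N-:8]/[CH:1]=[N:4]/C>>C[Si](C)(C)C[c:5]1[n:4](C)[cH:1][n:8][n:6]1`, a trimethylsilylmethyl group sits on C5, the carbon end of the nitrile imine, a methyl group sits on N4, the nitrogen end of the imidoyl unit, and C1 between them carries one hydrogen. As drawn, from left to right, this step is a ring closure of an N-imidoyl nitrile imine to a 4H-1,2,4-triazole. The reactant is an open chain of five atoms, running C5, N6, N8, C1, N4. C5 is triply bonded to N6, which bears the positive formal charge. N6 is singly bonded to N8, which bears the negative formal charge. N8 is singly bonded to C1, and C1 is doubly bonded to N4. The two ends of this chain, C5 and N4, are the atoms that join. One bond forms, C5-N4, and no bond breaks. As drawn, C1-N4 drops to a single bond, N8-C1 rises to a double bond, and C5-N6 drops from a triple to a double bond. The new ring has five atoms and no formal charge: N4 now bears its methyl group and two ring carbons, and C5 bears its trimethylsilylmethyl group and two ring nitrogens. The geometries come from B3LYP-D3(BJ)/def2-SVP; the barriers, electronic energies in the gas phase, count from the reactant at its lowest located minimum. At B3LYP-D3(BJ)/def2-SVP this step's barrier is 9.6 kcal/mol, at B3LYP-D3(BJ)/def2-TZVP 7.6 kcal/mol: a move by -2.0 kcal/mol. The moves of 65 steps computed alike in its class have the median -0.2 kcal/mol; eight of ten moves range from -0.5 kcal/mol to +0.2 kcal/mol: this step lies under the lower end of that span. In the median the class hardly moves, by -0.2 kcal/mol: what matters is the allowance; the class's median added to the barrier at B3LYP-D3(BJ)/def2-SVP estimates the barrier at B3LYP-D3(BJ)/def2-TZVP for a next step computed alike, 0.4 kcal/mol being the allowance: in eight of ten cases or more a counted step stayed within the allowance. Left as they are, this step's two barriers are 2.0 kcal/mol apart; the median puts the sum at 9.4 kcal/mol, a distance of 1.8 kcal/mol: outside the allowance. This step is not among the 65 steps counted.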